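The bonds to be made and broken stand in the labelled reaction `c1ccc([C:5]#[N+:2][CH2-:8])cc1.c1cc([C:6]#[CH:4])ccn1>>c1ccc([C:5]2=[N:2][CH2:8][CH:4]=[C:6]2c2ccncc2)cc1`. As drawn, from left to right, this step is a 1,3-dipolar cycloaddition of a nitrile ylide to an alkyne. Two bonds form, C5-C6 and C8-C4, and no bond breaks as drawn. The nitrile ylide `[CH2-:8][N+:2]#[C:5]c1ccccc1` is a chain of three atoms, C5, N2 and C8. C5 carries a phenyl ring and is joined to N2 by a triple bond. N2 bears a formal positive charge and is singly bonded to C8, a methylene carbon with two hydrogens and a formal negative charge. The alkyne `[CH:4]#[C:6]c1ccncc1` has its triple bond between C6 and C4. C6 carries a pyridine ring, attached through the ring carbon opposite the ring nitrogen, and C4 carries one hydrogen. The product `[CH:4]1=[C:6](c2ccncc2)[C:5](c2ccccc2)=[N:2][CH2:8]1` is a neutral molecule built on a five-membered ring, which runs C5, N2, C8, C4, C6 and back to C5. The carbon-nitrogen triple bond of the ylide is a carbon-nitrogen double bond in this ring. C6-C4, drawn triple in the alkyne, is drawn double in the product. C8 is the one ring atom with no double bond, and its two ring neighbours are N2 and C4. N2 carries no substituent and no formal charge in the product. The phenyl-bearing C5 and the pyridine-bearing C6 are neighbours in the ring.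

By reaction energy is meant the difference between the separate, relaxed molecules of the two sides; the geometries come from B3LYP-D3(BJ)/def2-SVP and stay the same at both levels; the comparison is of electronic energies in the gas phase. From B3LYP/def2-SVP to B3LYP-D3(BJ)/def2-SVP this step's reaction energy goes from -82.3 kcal/mol to -91.6 kcal/mol; the shift is -9.3 kcal/mol. In this class, with 296 steps counted, the shift has a median of -7.3 kcal/mol, eight of ten from -9.4 kcal/mol to -5.8 kcal/mol; among those counted, this step lies inside that span. As to a further step of the class, the reaction energy at B3LYP-D3(BJ)/def2-SVP is estimated as the one at B3LYP/def2-SVP less 7.3 kcal/mol, allowing 2.1 kcal/mol, as far as that span reaches from the median; the margin tells how well the one level can stand in for the other in this class, not how accurate either is. This step by the rule: -82.3 kcal/mol less 7.3 kcal/mol comes to -89.6 kcal/mol; at B3LYP-D3(BJ)/def2-SVP the calculation gives -91.6 kcal/mol, 2.0 kcal/mol away, inside the margin.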